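What could the forecaster see, and what could it not? It had the structures, the bonds that change, the level and the medium, and it had no number of the calculation. The step as drawn is `C[S@:8](=O)[O:7][CH2:9][C:6](c1ccc(Br)cc1)=[CH2:5]>>C[S@@:8](=O)([CH2:5][C:6](c1ccc(Br)cc1)=[CH2:9])=[O:7]`. The step drawn here, read from left to right, is a [2,3] rearrangement of an allyl sulfinate to an allyl sulfone.

What can be read off these structures? On the left, S8 carries a methyl group, a doubly bonded oxygen and O7. O7 leads to the methylene C9, and C9 leads to C6, which bears the bromophenyl ring and a double bond to the methylene C5. On the right, S8 carries the methyl group, two doubly bonded oxygens and C5. C5-S8 forms and C9-O7 breaks, while C5-C6 drops to a single bond and C6-C9 rises to a double bond.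

What has to be known beyond that? Three things: how high the saddle point stands, how long the two bonds are there, and how far each has come. The forecaster reasoned that a cyclic rearrangement of a sulfinate should need thermal activation, and it judged the barrier from that. The forecaster assumed that a carbon-sulfur bond would be long to begin with. It expected the attack on the alkene to be only partly advanced, so C5-S8 should still be long at the transition state. It expected C9-O7 to be stretched beyond its equilibrium length. The forecaster reasoned that bond breaking and bond forming should have come about equally far, and it concluded that the transition state should be central.

Is there a saddle point to test all this against? At the transition state the reacting atoms form a ring of five atoms: S8, O7, C9, C6 and C5. The optimised structure has a single imaginary frequency of 332i cm-1. Of the stretching of the two forming and breaking bonds in the imaginary mode, C9-O7 makes up 83%.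

Which energy is meant from here on? Unless something else is named, an energy here is an electronic energy at ωB97M-V/def2-TZVP on geometries from B3LYP-D3(BJ)/def2-SVP in the gas phase, and a barrier is counted from the reactant at its lowest located minimum. The calculation puts the balance of the whole step at a -11.1 kcal/mol reaction energy in electronic energy between the separate, relaxed molecules of the two sides at ωB97M-V/def2-TZVP//B3LYP-D3(BJ)/def2-SVP in the gas phase. How high is the climb? It comes out as a barrier in electronic energy above the reactant at its lowest located minimum at ωB97M-V/def2-TZVP//B3LYP-D3(BJ)/def2-SVP in the gas phase that comes to 36.0 kcal/mol. The blind forecast of 27.0 kcal/mol for the barrier in electronic energy above the reactant at its lowest located minimum at ωB97M-V/def2-TZVP//B3LYP-D3(BJ)/def2-SVP in the gas phase came out 9.0 kcal/mol too low.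

Now the lengths, beginning with the bond that forms. The sulfone has a C5-S8 distance of 1.84 Å at the product end of the path, and the saddle point has a C5-S8 distance of 2.53 Å at the transition state. The forecast of 2.45 Å for C5-S8 came out 0.08 Å too short, which counts as a hit. What of the bond that breaks? The sulfinate has a C9-O7 distance of 1.44 Å at the reactant end of the path, and the saddle point has a C9-O7 distance of 2.08 Å at the transition state. The forecast of 2.05 Å for C9-O7 came out 0.03 Å too short, which counts as a hit.

Lengths are one measure, and the electrons give another: by bond order is meant the Wiberg bond order in the IAO basis, by charge the IAO charge, at B3LYP-D3(BJ)/def2-SVP. What happens on the two atoms of the sulfur-oxygen link? O7 carries -0.57 e on O7 at the reactant end of the path, and then -0.76 e on O7 at the transition state. S8 carries 1.23 e on S8 at the reactant end of the path, and then 1.45 e on S8 at the transition state. And the two carbon-carbon bonds of the allyl unit? The saddle point has a bond order of 1.40 for C6-C9 and a bond order of 1.44 for C5-C6.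

How far have the two drawn bonds come? The same structure has a bond order of 0.23 for C5-S8 and a bond order of 0.35 for C9-O7. C5-S8 stands at 31% of its change in bond order, and C9-O7 stands at 63% of its change in bond order. Against the forecaster's guess that the two would have come about equally far, bond breaking has come further than bond forming. Along the path C9-O7 changes before C5-S8, and along the path the bonds change in one stage. The two forming and breaking bonds have made 47% of their change in bond order on average at the transition state. The blind forecast that the transition state would be central holds: the transition state is central.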